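`CC(C)(c1ccc(Br)cc1)[C:7]#[CH:8].C[S:4][OH:5]`

The question is how high the barrier of the following step stands at each of three levels of theory, and how far the numbers differ from level to level.

One reactant is a terminal alkyne: C8 carries one hydrogen, and its neighbour C7 is bonded to a quaternary carbon that bears two methyl groups and a bromophenyl ring. In the other reactant, the sulfur S4 carries a methyl group and O5, and O5 carries H5. The reaction as drawn is `CC(C)(c1ccc(Br)cc1)[C:7]#[CH:8].C[S:4][OH:5]>>CC(C)(c1ccc(Br)cc1)[C:7](=[CH2:8])[S@:4](C)=[O:5]`. As drawn, from left to right, this step is a syn addition of a sulfenic acid to an alkyne over five centres, giving the vinyl sulfoxide.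

Comparing the two sides, two bonds form, C8-H5 and C7-S4, and one breaks, O5-H5. H5 thus passes from oxygen to the terminal carbon C8, while sulfur attaches at C7, the carbon next to the quaternary centre.

The saddle point and the minima on both sides were optimised at B3LYP-D3(BJ)/def2-SVP; the other two levels are single points on those structures. How high is the saddle point at the level of the optimisation? What do the two single-point levels give? How large is each shift?

Barriers are counted from the separated molecules; unless something else is named they are given in electronic energy, in the gas phase, at B3LYP-D3(BJ)/def2-SVP. For this pair of reactants, the calculation finds a 3.8 kcal/mol barrier in electronic energy above the separated molecules at B3LYP-D3(BJ)/def2-SVP in the gas phase. The first single point yields a 9.0 kcal/mol barrier in electronic energy above the separated molecules at ωB97X-D/def2-SVP//B3LYP-D3(BJ)/def2-SVP in the gas phase. With the basis set changed as well, the second brings a 10.5 kcal/mol barrier in electronic energy above the separated molecules at ωB97X-D/def2-TZVP//B3LYP-D3(BJ)/def2-SVP in the gas phase.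

Now the reaction energies. For the change from the two reactants to the vinyl sulfoxide, the optimisation level has a reaction energy in electronic energy between the separate, relaxed molecules of the two sides at B3LYP-D3(BJ)/def2-SVP in the gas phase that comes to -27.1 kcal/mol. The first single point brings a reaction energy in electronic energy between the separate, relaxed molecules of the two sides at ωB97X-D/def2-SVP//B3LYP-D3(BJ)/def2-SVP in the gas phase that comes to -25.6 kcal/mol. The second yields a reaction energy in electronic energy between the separate, relaxed molecules of the two sides at ωB97X-D/def2-TZVP//B3LYP-D3(BJ)/def2-SVP in the gas phase that comes to -31.5 kcal/mol.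

That leaves the shifts of the barrier, taken in the same order. In electronic energy in the gas phase, the change from B3LYP-D3(BJ)/def2-SVP to ωB97X-D/def2-SVP//B3LYP-D3(BJ)/def2-SVP raises the barrier, counted from the separated molecules, by 5.2 kcal/mol. For the second single point, in electronic energy in the gas phase, the change from B3LYP-D3(BJ)/def2-SVP to ωB97X-D/def2-TZVP//B3LYP-D3(BJ)/def2-SVP raises the barrier, counted from the separated molecules, by 6.7 kcal/mol.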